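`C1CC1[CH2:1]/[CH:5]=[CH:2]\[CH:7]=[CH2:6]`

Start with the groups you can read off the drawing: a cyclopropyl group sits on C1, and next to C1 stands C5, which opens a diene. Here is the reaction as drawn: `C1CC1[CH2:1]/[CH:5]=[CH:2]\[CH:7]=[CH2:6]>>C1CC1/[CH:1]=[CH:5]/[CH:2]=[CH:7]\[CH3:6]`. The step drawn here, read from left to right, is a [1,5]-sigmatropic hydrogen shift.

What is the molecule on the left? It is an open chain of five carbons, C1, C5, C2, C7 and C6, with the cyclopropyl group on its saturated end. C1 is a methylene carbon: it bears H1, a second hydrogen, the cyclopropyl group and C5. C5-C2 and C7-C6 are drawn as double bonds, joined through the single bond C2-C7, and C5, C2 and C7 each bear one hydrogen. At the other end of the chain, C6 is a terminal methylene carbon with two hydrogens. The double bond C5-C2 is drawn cis. The cyclopropyl group is a three-membered ring of carbon atoms, and none of its bonds changes.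

Which bonds change, then? H1 is the atom that moves from one end of the chain to the other: H1-C1 breaks, and the new bond H1-C6 forms. Between those two ends the double bonds shift. C5-C2 drops to a single bond, and so does C7-C6, while C1-C5 rises to a double bond, and so does C2-C7.

What is new in the product? C6 now bears three hydrogens as a methyl group, C1 bears one hydrogen and the cyclopropyl group, the new double bond C1-C5 is drawn trans, and the new double bond C2-C7 is drawn cis.

On geometries from B3LYP-D3(BJ)/def2-SVP throughout: electronic energies in the gas phase, with barriers from the reactant at its lowest located minimum. +3.8 kcal/mol: by so much this step's barrier moves from B3LYP-D3(BJ)/def2-SVP, 33.7 kcal/mol, to ωB97M-V/def2-TZVP, 37.5 kcal/mol. Over 502 steps of the class, computed alike, that change has a median of +3.3 kcal/mol; its middle eight tenths run from +0.8 kcal/mol to +4.5 kcal/mol: this step lies inside that span. The barrier at B3LYP-D3(BJ)/def2-SVP with the class's median added came within 2.5 kcal/mol of the barrier at ωB97M-V/def2-TZVP in eight of ten or more of these steps: allow for as much on a next step of the class. This step's own sum, 37.0 kcal/mol, misses its barrier at ωB97M-V/def2-TZVP by 0.5 kcal/mol: within the allowance.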